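A forecaster who sees only the structures starts with the bonds traded in this drawing: `CC(C)[S@:1](=[O:5])[S:2][CH2:6]c1ccc(Cl)cc1>>CC(C)[S:1][OH:5].Clc1ccc([CH:6]=[S:2])cc1`. The step drawn here, read from left to right, is a syn elimination of a thiosulfinate over five centres, giving a thiocarbonyl compound and a sulfenic acid. Reading the labels, H6-O5 forms, H6-C6 and S2-S1 break, C6-S2 rises to a double bond and S1-O5 drops to a single bond. The reacting atoms O5, S1, S2, C6 and H6 make up a ring of five. The para-chlorophenyl ring stands on C6, and the isopropyl group stands on S1.

The forecaster reasoned that S2-S1 and H6-C6 would be traded for a weak pi bond between C6 and S2 and for H6-O5. The forecaster concluded that the step would cost energy by a fair margin. That cost should push the transition state toward the product side, and it would then be late. H6 would stand clearly detached from C6 and already close to O5. The forecaster guessed a figure for each of those two distances. The forecaster judged that the benzylic position would give only mild help. The forecaster guessed a figure for the barrier on the strength of that mild help.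

What has to be known first? Does a saddle point link the two sides, and what moves across it? The calculation locates a saddle point with a single imaginary frequency of 1333i cm-1. The path runs in one stage. Which bonds carry that motion? H6-C6 makes up 51% of the stretching of the three forming and breaking bonds in the imaginary mode, and H6-O5 makes up 49% of the stretching of the three forming and breaking bonds in the imaginary mode. S2-S1 makes up 0% of the stretching of the three forming and breaking bonds in the imaginary mode. What does the dihedral across the ring look like? The optimised structure has an angle H6-C6-S2-S1 of -2° at the transition state.

Now the distances, one at a time. How far has H6 moved from C6? The computed path has H6-C6 at 1.10 Å at the reactant end of the path and H6-C6 at 1.37 Å at the transition state. The forecast of 1.42 Å for H6-C6 is 0.05 Å longer than the calculated value and counts as a hit. How close has H6 come to O5? The same path has H6-O5 at 0.98 Å at the product end of the path and H6-O5 at 1.23 Å at the transition state. The forecast of 1.22 Å for H6-O5 is 0.01 Å shorter than the calculated value and counts as a hit. And the bond between the two sulfur atoms? Here the path has S2-S1 at 2.24 Å at the reactant end of the path and S2-S1 at 2.55 Å at the transition state.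

Distances alone leave open how much of each bond survives, and that needs a definition. Bond orders are Wiberg bond orders in the IAO basis and charges are IAO charges, at B3LYP-D3(BJ)/def2-SVP. Do the two bonds at H6 move as a pair? Along the path H6-C6 and H6-O5 change together. The saddle point has a bond order of 0.45 for H6-O5 at the transition state and a bond order of 0.43 for H6-C6. The bond order of H6-C6 at the transition state, 0.43, and that of S2-S1, 0.45, are about the same. Around the ring come a bond order of 1.30 for C6-S2 at the transition state and a bond order of 1.11 for S1-O5.

What happens to the charges on the atoms at the sulfinyl end? The calculation assigns a charge of -0.80 e on O5 at the reactant end of the path and a charge of -0.65 e on O5 at the transition state. Its neighbour carries a charge of 0.92 e on S1 at the reactant end of the path and a charge of 0.68 e on S1 at the transition state.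

How far along is the step at its saddle point? H6-C6 stands at 55% of its change in bond order, and H6-O5 stands at 53% of its change in bond order. H6-C6 and H6-O5 are about equally far along at the transition state. For the sulfur pair, S2-S1 stands at 46% of its change in bond order at the transition state. The three forming and breaking bonds have made 51% of their change in bond order on average, with a synchronicity of 0.95 at the transition state. The blind forecast that the transition state would be late does not hold: the transition state is central.

That leaves the energy, and energies need a convention. The level is ωB97M-V/def2-TZVP//B3LYP-D3(BJ)/def2-SVP in the gas phase, the energies are given in electronic energy and a barrier is counted from the reactant at its lowest located minimum, unless something else is named. What does the whole step cost? For the two sides the calculation arrives at a reaction energy of 20.3 kcal/mol at ωB97M-V/def2-TZVP//B3LYP-D3(BJ)/def2-SVP in the gas phase, in electronic energy, between the separate, relaxed molecules of the two sides. And how high is the saddle point? Keeping the structures of the saddle point and of the minima on both sides as B3LYP-D3(BJ)/def2-SVP gave them, the barrier in electronic energy above the reactant at its lowest located minimum in the gas phase is 15.5 kcal/mol at B3LYP-D3(BJ)/def2-SVP, 15.4 kcal/mol at PBE0-D3(BJ)/def2-SVP, 22.8 kcal/mol at ωB97X-D/6-311+G(d,p), 19.1 kcal/mol at ωB97X-D/def2-SVP and 26.7 kcal/mol at ωB97M-V/def2-TZVP. The blind forecast of 33.0 kcal/mol for the barrier in electronic energy above the reactant at its lowest located minimum at ωB97M-V/def2-TZVP//B3LYP-D3(BJ)/def2-SVP in the gas phase lies 6.3 kcal/mol over the calculated value.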